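Which bonds change in the step `C[CH2:7][S:4][S@:2](c1ccccc1Cl)=[O:5]>>C[CH:7]=[S:4].Clc1ccccc1[S:2][OH:5]`, and what barrier does it have? The reactant `C[CH2:7][S:4][S@@:2](=[O:5])c1ccccc1Cl` carries an ethyl group on S4: C7 is its methylene carbon and bears the methyl group, two hydrogens, one of them H7, and S4. S4 links C7 to S2, the stereocentre of the reactant. S2 bears S4, the oxygen O5, drawn with a double bond, and a phenyl ring with chlorine on the ring carbon next to the one bound to S2. The step drawn here, read from left to right, is a syn elimination of a thiosulfinate over five centres, giving a thiocarbonyl compound and a sulfenic acid. The H7-C7 and S4-S2 bonds break, and the H7-O5 bond forms. C7-S4 rises to a double bond, and S2-O5 drops to a single bond. At the saddle point H7, C7, S4, S2 and O5 form a ring of five atoms. In `C[CH:7]=[S:4]`, S4 now bears C7 alone; in `[OH:5][S:2]c1ccccc1Cl`, O5 bears the former H7 and S2 has lost its link to S4. Barriers from the reactant at its lowest located minimum, in electronic energy, in the gas phase, on geometries optimised at B3LYP-D3(BJ)/def2-SVP. From B3LYP-D3(BJ)/def2-SVP to ωB97M-V/def2-TZVP this step's barrier goes from 17.4 kcal/mol to 28.2 kcal/mol: by +10.8 kcal/mol. The moves of 96 steps computed alike in its class have the median +10.6 kcal/mol; eight of ten are found in the span from +9.5 kcal/mol to +11.8 kcal/mol: this step lies inside that span. The ωB97M-V/def2-TZVP barrier of a next step computed alike is estimated from its B3LYP-D3(BJ)/def2-SVP barrier by adding the class's median, and 1.2 kcal/mol is the allowance: in the class itself that held for eight of ten or more of the steps. The bare distance between this step's two barriers is 10.8 kcal/mol; the sum with the median, 28.0 kcal/mol, is 0.2 kcal/mol off, within the allowance. This step does not belong to the 96 steps counted.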